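`FC(F)(F)[C:5]([CH:3]=[CH2:9])=[CH2:4].N#C[C:8]#[C:7]C#N`

A trifluoromethyl group stands on C5, and a cyano group stands on each of C7 and C8, in the reaction as drawn: `FC(F)(F)[C:5]([CH:3]=[CH2:9])=[CH2:4].N#C[C:8]#[C:7]C#N>>N#C[C:8]1=[C:7](C#N)[CH2:4][C:5](C(F)(F)F)=[CH:3][CH2:9]1`. As drawn, from left to right, this step is a Diels-Alder reaction with an alkyne as the dienophile. The diene, `[CH2:9]=[CH:3][C:5](=[CH2:4])C(F)(F)F`, is a chain of four carbons, running C4, C5, C3, C9, with the double bonds C5-C4 and C9-C3 joined through the single bond C3-C5. C4 and C9 are its two methylene ends, and each bears two hydrogens. C3 bears one hydrogen. C5 bears the trifluoromethyl group and is bonded directly to the methylene end C4, while C3 stands between C5 and the other methylene end, C9. The diene carries no further substituent. The dienophile, `N#C[C:8]#[C:7]C#N`, has the triple bond C8-C7 at its centre, with one cyano group on each of the two carbons. Neither C7 nor C8 bears a hydrogen, and the two carbons carry the same group.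

Two bonds form: C9-C8 joins one methylene end to one alkyne carbon, and C4-C7 joins the other methylene end to the other alkyne carbon. At the saddle point the reacting atoms C3, C4, C5, C7, C8 and C9 form a ring of six atoms. Within the diene, C9-C3 drops to a single bond, C5-C4 drops to a single bond, and C3-C5 rises to a double bond. C8-C7, a triple bond in the reactant, is a double bond in the product. The trifluoromethyl group and both cyano groups are carried through unchanged as drawn. What is new in the product, `N#C[C:8]1=[C:7](C#N)[CH2:4][C:5](C(F)(F)F)=[CH:3][CH2:9]1`, is a six-membered carbon ring, in which C4 and C9 are ring methylene groups and the trifluoromethyl and cyano groups stand on the ring's two double bonds.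

B3LYP-D3(BJ)/def2-SVP for energies, geometries and harmonic frequencies alike, ideal gases at 298.15 K and 1 atm each; in this class two molecules meet at the saddle point, and barriers count from the separated molecules. The Gibbs free energy of activation is the electronic barrier plus the changes in zero-point energy and thermal enthalpy, plus the entropy term, which is minus the temperature times the change in entropy. In electronic energy 12.1 kcal/mol, in free energy 23.2 kcal/mol: this reaction's correction comes to +11.1 kcal/mol. By itself the entropy term is +10.9 kcal/mol: two molecules that moved freely are one unit at the saddle point, and that motion is now vibration. 78 reactions counted for the class: a median correction of +12.2 kcal/mol, four in five between +11.3 kcal/mol and +12.6 kcal/mol; here it lies under that range. Among these reactions a correction of +12.2 kcal/mol brought the electronic barrier to the one in free energy, within a margin of 0.9 kcal/mol, in at least four cases in five. This reaction's own sum, 24.3 kcal/mol, misses the computed 23.2 kcal/mol by 1.1 kcal/mol: outside the margin.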